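The groups on the reacting atoms can be read off `CS/[CH:2]=[CH:5]/[CH:3]=[CH2:1]` and `Fc1cccc([CH:9]=[O:8])c1`. The methylthio group sits on C2, at one end of the diene, and C1 at the other end is a bare methylene. C9 is the aldehyde carbon and carries the fluorinated aryl ring and a hydrogen, while O8 is joined to C9 alone. What has to be known next is which atoms pair up.

A six-membered ring closes in each case, and the ends can be joined in two ways. One pairing is drawn in `CS/[CH:2]=[CH:5]/[CH:3]=[CH2:1].Fc1cccc([CH:9]=[O:8])c1>>CS[C@@H:2]1[CH:5]=[CH:3][CH2:1][O:8][C@H:9]1c1cccc(F)c1`, where C2-C9 and C1-O8 form; the exo ortho and endo ortho paths share it. The other is drawn in `CS/[CH:2]=[CH:5]/[CH:3]=[CH2:1].Fc1cccc([CH:9]=[O:8])c1>>CS[C@@H:2]1[CH:5]=[CH:3][CH2:1][C@H:9](c2cccc(F)c2)[O:8]1`, where C1-C9 and C2-O8 form; the exo meta and endo meta paths share that one. On each path C5-C3 rises to a double bond, and C2-C5, C3-C1 and C9-O8 drop to single bonds. Within a pairing the two paths go by the names endo and exo, and their products differ in the configuration at C2: the endo ortho path ends at `CS[C@H]1C=CCO[C@H]1c1cccc(F)c1`, the exo meta path at `CS[C@H]1C=CC[C@H](c2cccc(F)c2)O1`.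

What might the structures alone suggest about the barriers? The forecaster reasoned that the methylthio group would push the largest coefficient of the diene's filled orbital onto C1. It reasoned that the carbonyl's empty orbital would be largest on C9, and that the best match would be C1 with C9. The ortho pairing would force a weak match of C2 with C9. The forecaster expected that both ortho paths would lie above both meta paths. The forecaster thought that the aryl ring's pi system would interact with the developing diene orbitals in the endo approach, and that endo would give the lower barrier in each pairing. The forecaster judged that endo meta would have the lowest barrier, then exo meta, then endo ortho, with exo ortho the highest.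

Unless something else is named, an energy here is an electronic energy at ωB97M-V/def2-TZVP on geometries from B3LYP-D3(BJ)/def2-SVP in the gas phase and a barrier is counted from the separated molecules. The sequence of the four barriers: the blind forecast that the barriers would rise in the order the endo meta path, the exo meta path, the endo ortho path and the exo ortho path holds: in rising order of the barrier in electronic energy above the separated molecules at ωB97M-V/def2-TZVP//B3LYP-D3(BJ)/def2-SVP in the gas phase: the endo meta path, 19.6 kcal/mol; the exo meta path, 22.1 kcal/mol; the endo ortho path, 24.2 kcal/mol; the exo ortho path, 25.9 kcal/mol.

How much separates the two paths of the meta pairing? The barrier in electronic energy above the separated molecules at ωB97M-V/def2-TZVP//B3LYP-D3(BJ)/def2-SVP in the gas phase of the endo meta path lies 2.5 kcal/mol below that of the exo meta path. Across that pair, the endo meta path is favoured over the exo meta path, of the paths computed. And the ortho pairing beside it? The barrier in electronic energy above the separated molecules at ωB97M-V/def2-TZVP//B3LYP-D3(BJ)/def2-SVP in the gas phase of the endo meta path lies 4.6 kcal/mol below that of the endo ortho path. The series spans a range of 6.3 kcal/mol between the lowest and the highest value of the barrier in electronic energy above the separated molecules at ωB97M-V/def2-TZVP//B3LYP-D3(BJ)/def2-SVP in the gas phase in the series.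

What, then, of the transition states themselves? The bond orders are of Wiberg's kind, in the IAO basis, at B3LYP-D3(BJ)/def2-SVP. The transition state is central in all four paths. How far has each forming bond come on the meta paths? C1-C9 has covered 54% of the way to its product bond order at the transition state of the endo meta path, and C2-O8 has covered 29% of the way to its product bond order. C1-C9 has covered 53% of the way to its product bond order at the transition state of the exo meta path, and C2-O8 has covered 32% of the way to its product bond order. The ortho paths need the same check. C1-O8 has covered 55% of the way to its product bond order at the transition state of the endo ortho path, and C2-C9 has covered 34% of the way to its product bond order. C1-O8 has covered 51% of the way to its product bond order at the transition state of the exo ortho path, and C2-C9 has covered 38% of the way to its product bond order. How evenly do the two forming bonds share the work? In rising order of the synchronicity at the transition state: the endo meta path, 0.69; the endo ortho path, 0.76, and the exo meta path, 0.76, about the same; the exo ortho path, 0.86.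

Now the two sides of the reaction. In rising order of the reaction energy in electronic energy between the separate, relaxed molecules of the two sides at ωB97M-V/def2-TZVP//B3LYP-D3(BJ)/def2-SVP in the gas phase: the exo meta path, -27.4 kcal/mol; the endo meta path, -25.0 kcal/mol; the endo ortho path, -23.9 kcal/mol; the exo ortho path, -22.7 kcal/mol. Does the reaction energy go along with the barrier here? Among the four paths, in five of the six pairs that differ in both, the lower barrier in electronic energy above the separated molecules at ωB97M-V/def2-TZVP//B3LYP-D3(BJ)/def2-SVP in the gas phase goes with the lower reaction energy between the separate, relaxed molecules of the two sides, in the other one with the higher.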